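What has to happen to the bonds when `C[Si](C)(C)C[C:9]1=[CH:1][C@H:2](C)[O:8]1>>C[Si](C)(C)C[C:9](/[CH:1]=[CH:2]/C)=[O:8]` runs from left to right?

As drawn, from left to right, this step is a four-electron ring opening of a 2H-oxete.

One bond has to break, and that is O8-C2, which ties the ring oxygen to the carbon with the methyl group. The other three bonds of the ring change their order as drawn: O8-C9 rises to a double bond, C1-C2 rises to a double bond, and C9-C1 drops to a single bond. Every bond of the ring therefore takes part, and no new pair of atoms is joined. Reactant and product are isomers, with the same atoms on both sides.

Now take the reactant atom by atom. It is a four-membered ring of O8, C9, C1 and C2, with one double bond, C9=C1. C9 carries the ring oxygen and, outside the ring, a trimethylsilylmethyl group: a methylene carbon bound to a silicon that bears three methyl groups. C1 carries one hydrogen. C2 carries one hydrogen and one methyl group, and with O8 and C1 as its ring neighbours it is a stereocentre, drawn with a defined configuration.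

The product, `C/[CH:2]=[CH:1]/[C:9](=[O:8])C[Si](C)(C)C`, is an open chain. O8 is now the ketone oxygen on C9, and the new double bond joins C1 to C2, with C9 and the methyl group drawn trans across it. C2 now bears one hydrogen, its methyl group and that double bond, and the stereocentre is gone.

Counted from the reactant at its lowest located minimum: electronic energies, gas phase, geometries from B3LYP-D3(BJ)/def2-SVP throughout. This step's barrier is 27.7 kcal/mol at M06-2X/def2-TZVP and 25.0 kcal/mol at ωB97M-V/def2-TZVP: it moves by -2.7 kcal/mol. In its class, 206 steps computed alike, the same change comes to -2.7 kcal/mol in the median and to between -3.1 kcal/mol and -2.3 kcal/mol in eight of ten: this step lies inside that span. In eight of ten or more of these steps the class's median, added to the barrier at M06-2X/def2-TZVP, gave the barrier at ωB97M-V/def2-TZVP to within 0.4 kcal/mol: on a next step of the class computed alike allow for that much. For this step too the sum came within the allowance: 25.0 kcal/mol, 0.0 kcal/mol from its barrier at ωB97M-V/def2-TZVP.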